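`CC[C@@H:8]([CH2:2]C1CC1)[N+:3](C)(C)[O-:5]>>CC/[CH:8]=[CH:2]\C1CC1.C[N:3](C)[OH:5]`

`CC[C@@H:8]([CH2:2]C(F)(F)F)[N+:3](C)(C)[O-:5]>>CC/[CH:8]=[CH:2]\C(F)(F)F.C[N:3](C)[OH:5]`

As drawn, from left to right, either reaction is a Cope elimination.

What stays the same in both reactions: the reacting core. The cyclopropyl member and the trifluoromethyl member each start from a neutral amine oxide. N3 carries two methyl groups and the formal plus charge, and O5, bonded to N3, has the formal minus charge. N3 is also bonded to C8, a stereocentre with an ethyl group and one hydrogen. C8 is joined to C2, a carbon with two hydrogens, and H2 is one of those two. In both reactions H2 passes from C2 to O5: H2-C2 breaks and H2-O5 forms. C8-N3 breaks too, and C2-C8 rises to a double bond.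

The one change is the group on C2. In the cyclopropyl member it is a cyclopropyl group, a three-membered carbon ring joined through one ring carbon. In the trifluoromethyl member it is a trifluoromethyl group, one carbon with three fluorines. Either way the varied group sits directly on C2, an atom that loses its bond to H2 and ends up in the new double bond.

Each reaction gives two products. One is an alkene with the ethyl group on C8 and the varied group on C2, drawn cis. The other, identical for both members, is dimethylhydroxylamine, with the former H2 now on O5.

No structure is optimised anew for the other kind of energy: geometries and harmonic frequencies are those of B3LYP-D3(BJ)/def2-SVP; all barriers here come from one level, B3LYP-D3(BJ)/def2-SVP, in the gas phase; a gap is called only where it is larger than 1.0 kcal/mol; both members' barriers are counted from the reactant at its lowest located minimum; zero-point-corrected means that the zero-point energy of the harmonic vibrations is added to the electronic energy.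

In electronic energy, the cyclopropyl member has a barrier of 17.2 kcal/mol and the trifluoromethyl member one of 12.6 kcal/mol: the two lie 4.6 kcal/mol apart, and the trifluoromethyl member has the lower barrier.

The cyclopropyl member's barrier stands at 12.7 kcal/mol and the trifluoromethyl member's at 8.6 kcal/mol in the zero-point-corrected energy; the trifluoromethyl member's is the lower by 4.1 kcal/mol.

Going from electronic energy to the zero-point-corrected energy, the barrier of the cyclopropyl member moves by -4.5 kcal/mol, that of the trifluoromethyl member by -4.0 kcal/mol; the trifluoromethyl member's barrier less the cyclopropyl member's makes a gap of -4.6 kcal/mol before the change and of -4.1 kcal/mol after, a move of 0.5 kcal/mol.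

For the 65 pairs counted in this class, which 82 reactions make up, a single barrier moves by a median of 4.3 kcal/mol, the gap of a pair by a median of 0.4 kcal/mol, signs left aside; eight of ten gaps stay within 0.7 kcal/mol; taken over the 57 pairs whose gap is called in electronic energy: the same order in the zero-point-corrected energy in 56, the other order in none, too close to call in 1; this pair is among those counted.

Should a further pair of this class come up, carry the gap over from electronic energy to the zero-point-corrected energy unchanged and allow 0.7 kcal/mol, which covers eight cases of ten; the barriers themselves move at least twice as far: 4.3 kcal/mol in the median against 0.4 kcal/mol; these numbers leave aside how near the harmonic treatment comes to the truth.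

This pair's gap moves by 0.5 kcal/mol, within the allowance of 0.7 kcal/mol; the order of the two holds, with the trifluoromethyl member the lower in electronic energy as in the zero-point-corrected energy.

How often such an estimate holds was counted on some computed cases of the class; for further cases it may hold less often.

Outside that comparison, on the same geometries, the more reliable ωB97M-V/def2-TZVP gives electronic barriers of 26.0 kcal/mol for the cyclopropyl member and 19.0 kcal/mol for the trifluoromethyl member.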